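`N[c:2]1[cH:12][n:5][nH][c:3]1O>>N[C:2]1=[CH:12][N:5]2N[C:3]21O` is the first reaction; `[H]/N=[C:7](/[NH2:1])[CH:11](C)[C:8]#N>>C[CH:11]=[C:7]=N.N#[C:8][NH2:1]` is the second reaction. When two barriers are followed from electronic energy all the way to free energy, do they keep their order, and do they keep their distance from each other?

Before any energy is brought in, what are the molecules? The reactant of the first reaction, `N[c:2]1[cH:12][n:5][nH][c:3]1O`, is a five-membered ring of three carbons and two adjacent nitrogens. C2 bears an amino group. C12 bears a hydrogen. N5 is the bare ring nitrogen, and its neighbour in the ring is a nitrogen that carries a hydrogen. C3 bears a hydroxyl group and closes the ring back to C2. Which bonds change? At the start C3 and N5 are held apart by the nitrogen with the hydrogen, which is bonded to both. C3-N5 forms across the ring. C3-C2 drops to a single bond, C2-C12 rises to a double bond, and C12-N5 drops to a single bond. Nothing in the drawing breaks, and nothing leaves. What is there at the end that was absent at the start? The product `N[C:2]1=[CH:12][N:5]2N[C:3]21O` holds two fused rings: a three-membered ring of C3, N5 and the nitrogen with its hydrogen, and a four-membered ring of C3, C2, C12 and N5. C3 now has four single bonds, to C2, to N5, to the other nitrogen and to the hydroxyl oxygen. The amino group is still on C2 and the hydroxyl group is still on C3.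

The reactant of the second reaction, `[H]/N=[C:7](/[NH2:1])[CH:11](C)[C:8]#N`, is an open chain. C7 is doubly bonded to a nitrogen that carries one hydrogen, and it bears the amino group N1. C7 is also bonded to C11, which bears a hydrogen, a methyl group and the cyano carbon C8. Which bonds change here? N1-C8 forms. C11-C8 breaks and C7-N1 breaks. C11-C7 rises to a double bond. At the transition state the reacting atoms form a ring of four atoms: N1, C8, C11 and C7. What comes out? The amino group and the cyano group leave joined to each other, N1 on C8, in `N#[C:8][NH2:1]`. What remains is `C[CH:11]=[C:7]=N`, a chain in which C7 is doubly bonded to C11 on one side and to its nitrogen on the other, with the methyl group still on C11.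

Where are the two alike, read off the drawings alone? Each starts from one molecule, each molecule carries an amino group on a carbon, and in each one bond forms. In each, four labelled atoms take part. Where do they part? The first reaction starts from a ring and ends with two rings in one molecule, and it breaks nothing. The second reaction starts from a chain, breaks two bonds and ends with two separate molecules. The first reaction has an oxygen, the second reaction has a cyano group and a methyl group. Counted over molecules and hydrogens, the second reaction turns one molecule into two, the first reaction one into one; in neither is a hydrogen among the atoms whose bonds form or break.

Which energies are meant, and from where is each barrier counted? All barriers here stand at ωB97M-V/def2-TZVP on geometries from B3LYP-D3(BJ)/def2-SVP in the gas phase; each barrier is counted from the minimum at the reactant end of the path. And where do the terms beyond the electronic energy come from? The frequencies at B3LYP-D3(BJ)/def2-SVP give the zero-point and thermal terms; the temperature is 298.15 K. From electronic energy to free energy, the first reaction's barrier in kcal/mol reads 97.9, 94.8 (zero-point energy added), 94.9 (enthalpy), 94.6 (free energy, harmonic, 1 atm), 94.6 (free energy, low modes after Grimme, 1 M). The second reaction's barrier in kcal/mol: electronic energy 96.5; with zero-point energy 94.5; enthalpy 94.2; free energy (harmonic, 1 atm) 95.0; free energy (low modes after Grimme, 1 M) 94.8.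

What does the step to zero-point energy do in each reaction? In the calculation, adding zero-point energy moves the first reaction's barrier by -3.1 kcal/mol and the second reaction's by -2.0 kcal/mol: the first reaction's step is the lower by 1.1 kcal/mol. What of the step from enthalpy to free energy? There, going from enthalpy to free energy (harmonic, 1 atm) moves the second reaction's barrier by +0.8 kcal/mol and the first reaction's by -0.3 kcal/mol: the second reaction's step is the higher by 1.1 kcal/mol. Does the choice of standard state touch either reaction? A move of the standard state from 1 atm to 1 M changes neither free-energy barrier: one species goes in and one saddle point comes out in each reaction.

How do these two zero-point steps stand among other computed reactions of their own kind? To take the ring closure, -3.1 kcal/mol is the first reaction's zero-point step; the 5,363 computed reactions in which one molecule stays one have a median of -2.2 kcal/mol, with the first tenth at -3.9 kcal/mol and the last at -0.9 kcal/mol: it lies between the two tenths. Next to it, the second reaction's zero-point step, -2.0 kcal/mol, lies above the last tenth of the 1,588 computed reactions in which one molecule ends as more: median -4.2 kcal/mol, first and last tenth -6.1 kcal/mol and -2.3 kcal/mol.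

Now back to the opening question: what has become of order and distance? Followed from end to end, the first reaction's barrier is the higher by 1.4 kcal/mol in electronic energy and the lower by 0.2 kcal/mol in free energy (low modes after Grimme, 1 M): the two have changed places. Is there a run among pairs in which one reaction keeps its molecule whole and the other ends with several? Against the run of pairs of this kind, of which 66 in 100 show it, the reaction whose molecule ends as more does not have the lower zero-point step.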